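`c1ccc(Oc2cc[n:4][c:5]([N:7]=[N+:9]=[N-:2])c2)cc1`

Let us start with what stands on the board. C5 is a ring carbon, and it carries the azide chain through N7, with N9 in the middle and N2 at the end. Next to C5 in the ring sits N4, which bears no substituent. A phenoxy group sits on the ring carbon opposite N4. We write the step out: `c1ccc(Oc2cc[n:4][c:5]([N:7]=[N+:9]=[N-:2])c2)cc1>>c1ccc(Oc2cc[n:4]3[n:2][n:9][n:7][c:5]3c2)cc1`. The step drawn here, read from left to right, is an azide-tetrazole ring closure. N4-N2 is the one bond that forms. The product as drawn has a five-membered ring of four nitrogens and one carbon, fused to the ring of the reactant.

Two questions are open. How high is the barrier of this step, and how far does that number differ from level to level? Energies are given in electronic energy at B3LYP-D3(BJ)/def2-SVP in the gas phase, unless something else is named, and a barrier is counted from the reactant at its lowest located minimum. We have the saddle point and the minima on both sides from an optimisation at B3LYP-D3(BJ)/def2-SVP, and every other level here is a single point on those geometries. The climb to the saddle point comes out as a 20.4 kcal/mol barrier in electronic energy above the reactant at its lowest located minimum at B3LYP-D3(BJ)/def2-SVP in the gas phase. Between the two sides of the step, the calculation has a 1.8 kcal/mol reaction energy in electronic energy between the separate, relaxed molecules of the two sides at B3LYP-D3(BJ)/def2-SVP in the gas phase.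

Now we keep the functional and change the basis set. On those geometries the calculation gives a 17.7 kcal/mol barrier in electronic energy above the reactant at its lowest located minimum at B3LYP-D3(BJ)/6-31G(d)//B3LYP-D3(BJ)/def2-SVP in the gas phase. For the two sides it gives a -1.5 kcal/mol reaction energy in electronic energy between the separate, relaxed molecules of the two sides at B3LYP-D3(BJ)/6-31G(d)//B3LYP-D3(BJ)/def2-SVP in the gas phase. In electronic energy in the gas phase, the change from B3LYP-D3(BJ)/def2-SVP to B3LYP-D3(BJ)/6-31G(d)//B3LYP-D3(BJ)/def2-SVP lowers the barrier, counted from the reactant at its lowest located minimum, by 2.7 kcal/mol.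

Next we stay with that basis set and change the functional. Here we read a 21.1 kcal/mol barrier in electronic energy above the reactant at its lowest located minimum at M06-2X/6-31G(d)//B3LYP-D3(BJ)/def2-SVP in the gas phase. The two sides stand at a -4.4 kcal/mol reaction energy in electronic energy between the separate, relaxed molecules of the two sides at M06-2X/6-31G(d)//B3LYP-D3(BJ)/def2-SVP in the gas phase. In electronic energy in the gas phase, the change from B3LYP-D3(BJ)/def2-SVP to M06-2X/6-31G(d)//B3LYP-D3(BJ)/def2-SVP moves the barrier, counted from the reactant at its lowest located minimum, by 0.7 kcal/mol, which counts as about the same.

One level remains, and it differs from the previous one in both functional and basis set. On the same geometries we find a 19.9 kcal/mol barrier in electronic energy above the reactant at its lowest located minimum at ωB97M-V/def2-TZVP//B3LYP-D3(BJ)/def2-SVP in the gas phase. For the two sides we write down a -3.9 kcal/mol reaction energy in electronic energy between the separate, relaxed molecules of the two sides at ωB97M-V/def2-TZVP//B3LYP-D3(BJ)/def2-SVP in the gas phase. In electronic energy in the gas phase, the change from B3LYP-D3(BJ)/def2-SVP to ωB97M-V/def2-TZVP//B3LYP-D3(BJ)/def2-SVP moves the barrier, counted from the reactant at its lowest located minimum, by 0.5 kcal/mol, which counts as about the same.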